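The structures as drawn, `C[CH:4]=[N+:5]=[N-:1].CC(C)[C:3]1=[CH:2]CCC1>>CC(C)[C@@:3]12CCC[C@@H:2]1[N:1]=[N:5][C@H:4]2C`, carry a methyl group and a hydrogen on the diazo carbon C4, an isopropyl group on the alkene carbon C3, and a hydrogen on the neighbouring alkene carbon C2, with C3 and C2 both in a five-membered carbon ring. Two bonds form, C4-C3 and N1-C2, and C4-N5 and C3-C2 each drop to a single bond. The product holds a further ring of five atoms, fused at C3-C2, with N1 and N5 joined by a double bond.

The step drawn here, read from left to right, is a 1,3-dipolar cycloaddition of a diazo compound to an alkene.

From these structures one would expect the substituents to work against a low barrier. The forecaster reasoned that an unactivated trisubstituted alkene would offer no polar assistance. It expected the isopropyl group and the ring carbons at C3 to make the approach costly, and it expected the methyl group on C4 to add to that cost. The forecaster also argued that the new carbon-carbon bond would form at a quaternary centre at further expense. The forecaster reasoned that exchanging a carbon-carbon pi bond and the cumulated bonding of the dipole for two new sigma bonds would be strongly exothermic. It thought the fused framework and the quaternary centre would cost some of that back.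

For the figures that follow, unless the sentence names something else, read every energy as electronic energy at ωB97M-V/def2-TZVP on geometries from B3LYP-D3(BJ)/def2-SVP in the gas phase and every barrier as measured from the separated molecules. The calculation gives a barrier of 17.5 kcal/mol at ωB97M-V/def2-TZVP//B3LYP-D3(BJ)/def2-SVP in the gas phase, in electronic energy, above the separated molecules. As for that height, the blind forecast of 21.0 kcal/mol for the barrier in electronic energy above the separated molecules at ωB97M-V/def2-TZVP//B3LYP-D3(BJ)/def2-SVP in the gas phase came out 3.5 kcal/mol too high.

Other kinds of energy give other figures for the same saddle point. Zero-point energy comes first and yields a barrier of 19.2 kcal/mol at ωB97M-V/def2-TZVP//B3LYP-D3(BJ)/def2-SVP in the gas phase, in electronic energy with zero-point energy, above the separated molecules. Enthalpy is next, with a barrier of 18.2 kcal/mol at ωB97M-V/def2-TZVP//B3LYP-D3(BJ)/def2-SVP in the gas phase, in enthalpy, above the separated molecules. Free energy then brings a barrier of 33.1 kcal/mol at ωB97M-V/def2-TZVP//B3LYP-D3(BJ)/def2-SVP in the gas phase, in free energy (harmonic, 1 atm), above the separated molecules.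

For dissolved molecules the standard state of a free energy fixes a reference concentration, whereas for a gas it fixes a reference pressure. The low-mode treatment and the concentration standard state bring a barrier of 31.2 kcal/mol at ωB97M-V/def2-TZVP//B3LYP-D3(BJ)/def2-SVP in the gas phase, in free energy (low modes after Grimme, 1 M), above the separated molecules.

The level of theory is the next thing to vary. One set of structures, the saddle point and the minima on both sides as optimised at B3LYP-D3(BJ)/def2-SVP, gives a barrier in electronic energy above the separated molecules in the gas phase of 13.7 kcal/mol at B3LYP-D3(BJ)/def2-SVP, 23.1 kcal/mol at B3LYP/6-31G(d), 16.7 kcal/mol at B3LYP-D3(BJ)/def2-TZVP, 13.5 kcal/mol at PBE0-D3(BJ)/def2-SVP and 17.5 kcal/mol at ωB97M-V/def2-TZVP.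

Solvent comes last. The barrier, counted from the separated molecules, moves by 0.6 kcal/mol on the way from the gas phase into the SMD (solvation model based on density) continuum model of acetonitrile, at B3LYP-D3(BJ)/def2-SVP, in electronic energy: the two values count as about the same. The barrier, counted from the separated molecules, rises by 1.1 kcal/mol on the way from the gas phase into the SMD (solvation model based on density) continuum model of toluene, at B3LYP-D3(BJ)/def2-SVP, in electronic energy.

Where does the step lead? The path closes with a reaction energy of -33.3 kcal/mol at ωB97M-V/def2-TZVP//B3LYP-D3(BJ)/def2-SVP in the gas phase, in electronic energy, between the minima at the two ends of the path. The relaxed molecules give a reaction energy of -39.3 kcal/mol at ωB97M-V/def2-TZVP//B3LYP-D3(BJ)/def2-SVP in the gas phase, in electronic energy, between the separate, relaxed molecules of the two sides. The blind forecast of -36.0 kcal/mol for the reaction energy in electronic energy between the separate, relaxed molecules of the two sides at ωB97M-V/def2-TZVP//B3LYP-D3(BJ)/def2-SVP in the gas phase came out 3.3 kcal/mol too high.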